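Exam question: for the step `[Cl:2][C:3][Cl:4].COC(=O)OC(C)(C)[C:5]#[CH:7]>>COC(=O)OC(C)(C)[C:5]1=[CH:7][C@@:3]1([Cl:2])[Cl:4]`, which bonds change, how high is the barrier, and where does the transition state lie?

C3 is the carbene carbon and carries the two chlorine atoms Cl2 and Cl4. C7 is the terminal carbon of the alkyne and bears hydrogen. C5 is the inner alkyne carbon, joined to a tertiary carbon that holds two methyl groups and the oxygen of the methyl carbonate. As drawn, from left to right, this step is an addition of a singlet carbene to an alkyne (a cyclopropene forms). Two bonds form, C3-C7 and C3-C5. The triple bond between C5 and C7 is drawn as a double bond in the product. The product as drawn holds a three-membered ring.

From the structures one would expect a single transition state and no intermediate. The forecaster reasoned that the empty orbital of C3 would take up the pi electrons of the alkyne, while its lone pair would be donated back. It concluded that the ring would close in one continuous motion. The forecaster judged that the carbene would act as the electrophile and the alkyne as the nucleophile. Lone-pair donation from the chlorine atoms should make the carbene less reactive, and an alkyne should be a poorer donor than an alkene. The oxygen on the carbon next to C5 should deactivate the triple bond slightly. The forecaster inferred a value for the barrier from these effects. The forecaster expected C3 to lean toward the open terminus C7, so that C3-C7 would change before C3-C5. Two strong sigma bonds gained for one pi bond lost should make the step strongly exothermic, so the transition state should be early.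

By bond order is meant the Wiberg bond order in the IAO basis, by charge the IAO charge. The setting, unless another is named: electronic energy, B3LYP-D3(BJ)/def2-SVP, the gas phase, with a barrier measured from the complex of the two partners.

Take the two forming bonds C3-C7 and C3-C5: the point at 25% of the stretch of the path in which the bonds change has an electronic energy at B3LYP-D3(BJ)/def2-SVP in the gas phase of 3.2 kcal/mol above the complex of the two partners, with 2.71 Å for C3-C7 (bond order 0.16), 2.35 Å for C3-C5 (0.16).

Where does the transition state lie? The transition state lies at 35% of the stretch of the path in which the bonds change. The blind forecast that the transition state would be early holds: the two forming bonds have made 24% of their change in bond order at the transition state, on average: by that measure (under 40% early, over 60% late) it is early; where it lies on the way, in per cent of the stretch, is another measure.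

Its height comes next, and the calculation gives a barrier of 6.9 kcal/mol at ωB97M-V/def2-TZVP//B3LYP-D3(BJ)/def2-SVP in the gas phase, in electronic energy, above the complex of the two partners. Along the path itself, the energies give a barrier of 3.6 kcal/mol at B3LYP-D3(BJ)/def2-SVP in the gas phase, in electronic energy, above the complex of the two partners. The blind forecast of 8.0 kcal/mol for the barrier in electronic energy above the complex of the two partners at B3LYP-D3(BJ)/def2-SVP in the gas phase turned out 4.4 kcal/mol too high.

Return to C3-C5 and C3-C7: the point at 50% of the stretch of the path in which the bonds change has an electronic energy at B3LYP-D3(BJ)/def2-SVP in the gas phase of 1.0 kcal/mol above the complex of the two partners, with 2.45 Å for C3-C7 (bond order 0.46), 1.90 Å for C3-C5 (0.54). The forecast that C3 would lean toward C7 does not hold: here, as at the earlier point, C3 is closer to C5. From the point at 50% of that stretch the energy has 71.0 kcal/mol yet to fall to the minimum at the product end of the path. The calculation gives a reaction energy of -70.0 kcal/mol at B3LYP-D3(BJ)/def2-SVP in the gas phase, in electronic energy, between the minima at the two ends of the path.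

In what sequence do C3-C7 and C3-C5 change? The blind forecast that C3-C7 would change before C3-C5 along the path has the numbers leaning against it: they put C3-C5 ahead, though not by enough on every measure for a firm call. Bond by bond, C3-C7 has made half of its change by 54% of the stretch of the path in which the bonds change, and C3-C5 has made half of its change by 49% of that stretch. As for the form of the whole change, the blind forecast that the path would run in one stage holds: along the path the bonds change in one stage.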